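Here is the step I am looking at, `O=c1o[cH:5][cH:2][cH:1][cH:7]1.CC(=O)O[CH:9]=[CH2:4]>>CC(=O)O[C@@H:9]1[C@@H:5]2OC(=O)[C@@H:7]([CH:1]=[CH:2]2)[CH2:4]1`: which bonds have to be made and broken, atom by atom?

As drawn, from left to right, this step is a Diels-Alder reaction of a 2-pyrone with an alkene.

The two bonds to make are C7-C4 and C5-C9, and each joins a carbon of the pyrone to a carbon of the alkene. No pair of bonded atoms comes apart. Write the pyrone with alternating bonds, and C2-C5 and C7-C1 are its two ring double bonds; each of these drops to a single bond, and C1-C2 rises to a double bond. C4-C9, the double bond of the alkene, drops to a single bond as well.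

Now the molecules. On the left stands the pyrone, a six-membered ring of one oxygen and five carbons, with a carbonyl group on the carbon between the ring oxygen and C7. Beside it stands vinyl acetate. On the right stands one bicyclic lactone, with C5 and C7 as its bridgeheads, joined by three bridges of two atoms each: C2 and C1, now a ring alkene; C9 and C4; and the ring oxygen with the carbonyl carbon.

At the reacting atoms, C5 carries the ring oxygen and C7 the carbonyl carbon, each with one hydrogen. C9 carries the acetate oxygen and one hydrogen, and C4 is a methylene end with two hydrogens.

Only the level of the energy changes: the geometries are those of B3LYP-D3(BJ)/def2-SVP; the energies are electronic, in the gas phase; each reaction energy is taken between the separate, relaxed molecules of the two sides. This step's reaction energy reads -18.1 kcal/mol at B3LYP/def2-SVP and -26.4 kcal/mol at B3LYP-D3(BJ)/def2-SVP, a shift of -8.3 kcal/mol. Among the 317 steps counted for this class, shifts run from -12.2 kcal/mol to -8.8 kcal/mol in eight cases of ten, with a median of -10.4 kcal/mol; this step is among those counted and lies over that span. With a further step of this class in hand, take 10.4 kcal/mol off the value at B3LYP/def2-SVP, and the result estimates its reaction energy at B3LYP-D3(BJ)/def2-SVP; the margin is 1.8 kcal/mol (how far the span above reaches from its median); that margin is on the change of level alone. On this step: -18.1 kcal/mol less 10.4 kcal/mol gives -28.5 kcal/mol; at B3LYP-D3(BJ)/def2-SVP the calculation gives -26.4 kcal/mol, 2.1 kcal/mol away, outside the margin.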